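In `FC(F)(F)[C:8]1=[C:9](C(F)(F)F)[C@:1]2(c3ccccc3Cl)O[C@H:7]1[CH:3]=[CH:4]2>>FC(F)(F)[C:8]#[C:9]C(F)(F)F.Clc1ccccc1-[c:1]1o[cH:7][cH:3][cH:4]1`, one trifluoromethyl group sits on C8 and another on C9, the two carbons of the double bond C8-C9. C1 carries a chlorophenyl group, with its chlorine on the phenyl carbon next to the point of attachment, and C7 carries one hydrogen.

As drawn, from left to right, this step is a retro-Diels-Alder loss of an alkyne from a 7-oxanorbornadiene to a furan.

How is the reactant built? It is one bicyclic molecule, and C1 and C7 are its two bridgeheads. The ring oxygen links them directly. One carbon bridge holds C9 and C8, with C9 bonded to C1 and C8 bonded to C7. The other holds C4 and C3, with C4 bonded to C1 and C3 bonded to C7. C4-C3 is a double bond as well.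

What stands on the product side? There are two separate molecules. One is the alkyne, which holds C8 and C9 and both trifluoromethyl groups. The other is the furan with its chlorophenyl group. A furan is a five-membered ring of one oxygen and four carbons. Here those carbons are C1, C4, C3 and C7, with C1 and C7 as the two bonded to the oxygen.

Which bonds are gone, and which are new? Two bonds break, C1-C9 and C7-C8. No two atoms are joined in the products that were unjoined in the reactant.

What happens to the bonds that stay? C1-C4 rises to a double bond, C3-C7 rises to a double bond, and C4-C3 drops to a single bond. C8-C9 is drawn double in the reactant and triple in the alkyne.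

The comparison is of electronic energies in the gas phase; by reaction energy is meant the difference between the separate, relaxed molecules of the two sides; one set of geometries, optimised at B3LYP-D3(BJ)/def2-SVP, serves both levels. This step's reaction energy reads 8.7 kcal/mol at B3LYP/def2-SVP and 20.4 kcal/mol at B3LYP-D3(BJ)/def2-SVP; that is a shift of +11.7 kcal/mol. For this class (242 counted steps), the shift has a median of +7.0 kcal/mol, eight of ten from +5.5 kcal/mol to +10.2 kcal/mol; this step is among those counted and lies over that span. As to a further step of the class, the class's rule gives that step's reaction energy at B3LYP-D3(BJ)/def2-SVP as the one at B3LYP/def2-SVP plus 7.0 kcal/mol, usually to within 3.2 kcal/mol (how far that span reaches from its median); what the margin covers is the shift's spread among the counted steps, not the error of either level. Applied to this step, the rule turns 8.7 kcal/mol into 15.7 kcal/mol (plus 7.0 kcal/mol), where B3LYP-D3(BJ)/def2-SVP gives 20.4 kcal/mol, a gap of 4.7 kcal/mol, outside the margin.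

How often such an estimate holds was counted on some computed cases of the class; for further cases it may hold less often.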